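What can be read off before any energy is named? The step as drawn is `F[C:5](=[CH2:7])[CH:9]=[O:2].CCO[C:8](C)=[CH2:4]>>CCO[C@@:8]1(C)[O:2][CH:9]=[C:5](F)[CH2:7][CH2:4]1`. In `[CH2:7]=[C:5](F)[CH:9]=[O:2]` a fluorine sits on C5, the carbon that carries the methylene end C7 and is joined to C9, and C9 holds the double bond to O2. In `[CH2:4]=[C:8](C)OCC` C8 bears an ethoxy group and a methyl group, and its double bond runs to the methylene end C4.

As drawn, from left to right, this step is a hetero-Diels-Alder reaction of a heterodiene with an alkene.

What has to change? C7-C4 forms, and O2-C8 forms. C5-C9 rises to a double bond. C7-C5 drops to a single bond, C9-O2 drops to a single bond, and C4-C8 drops to a single bond. The saddle point and the minima on both sides were optimised at B3LYP-D3(BJ)/def2-SVP, and every other level here is a single point on those geometries. At that saddle point the reacting atoms form a ring of six atoms, and the shape is exo, with methyl as the reference group.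

Three things remain open. What does each change of level do to the barrier? How high is the barrier at each level? What is the reaction energy at each level?

One convention has to be fixed at this point: what follows is electronic energy at B3LYP-D3(BJ)/def2-SVP in the gas phase, with each barrier counted from the separated molecules, wherever nothing else is named.

Does a change of basis set alone move the number? Set against B3LYP-D3(BJ)/def2-SVP, B3LYP-D3(BJ)/6-31G(d)//B3LYP-D3(BJ)/def2-SVP moves the barrier, counted from the separated molecules, by 0.2 kcal/mol: the two values count as about the same; both barriers are in electronic energy in the gas phase. What does a different functional do on the basis set of the geometry's level? Set against B3LYP-D3(BJ)/def2-SVP, PBE0-D3(BJ)/def2-SVP//B3LYP-D3(BJ)/def2-SVP lowers the barrier, counted from the separated molecules, by 1.7 kcal/mol; both barriers are in electronic energy in the gas phase. And that same functional on a second basis set? Set against B3LYP-D3(BJ)/def2-SVP, PBE0-D3(BJ)/def2-TZVP//B3LYP-D3(BJ)/def2-SVP raises the barrier, counted from the separated molecules, by 1.9 kcal/mol; both barriers are in electronic energy in the gas phase. Two further levels change functional and basis set at once. What do they do? Set against B3LYP-D3(BJ)/def2-SVP, M06-2X/6-311+G(d,p)//B3LYP-D3(BJ)/def2-SVP raises the barrier, counted from the separated molecules, by 6.1 kcal/mol; both barriers are in electronic energy in the gas phase. Set against B3LYP-D3(BJ)/def2-SVP, ωB97M-V/def2-TZVP//B3LYP-D3(BJ)/def2-SVP raises the barrier, counted from the separated molecules, by 9.8 kcal/mol; both barriers are in electronic energy in the gas phase.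

A shift is still a difference, and a sceptic wants the values themselves. The geometry's own level stands at a barrier of 10.6 kcal/mol at B3LYP-D3(BJ)/def2-SVP in the gas phase, in electronic energy, above the separated molecules. The change of basis set brings a barrier of 10.4 kcal/mol at B3LYP-D3(BJ)/6-31G(d)//B3LYP-D3(BJ)/def2-SVP in the gas phase, in electronic energy, above the separated molecules. Next comes a barrier of 8.9 kcal/mol at PBE0-D3(BJ)/def2-SVP//B3LYP-D3(BJ)/def2-SVP in the gas phase, in electronic energy, above the separated molecules. The second basis set for that functional has a barrier of 12.5 kcal/mol at PBE0-D3(BJ)/def2-TZVP//B3LYP-D3(BJ)/def2-SVP in the gas phase, in electronic energy, above the separated molecules. After that stands a barrier of 16.7 kcal/mol at M06-2X/6-311+G(d,p)//B3LYP-D3(BJ)/def2-SVP in the gas phase, in electronic energy, above the separated molecules. The final single point carries a barrier of 20.4 kcal/mol at ωB97M-V/def2-TZVP//B3LYP-D3(BJ)/def2-SVP in the gas phase, in electronic energy, above the separated molecules.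

What separates the two sides of the step? The calculation finds a -33.3 kcal/mol reaction energy at B3LYP-D3(BJ)/def2-SVP in the gas phase, in electronic energy, between the separate, relaxed molecules of the two sides. The same order of levels continues with a -32.8 kcal/mol reaction energy at B3LYP-D3(BJ)/6-31G(d)//B3LYP-D3(BJ)/def2-SVP in the gas phase, in electronic energy, between the separate, relaxed molecules of the two sides. Next stands a -41.9 kcal/mol reaction energy at PBE0-D3(BJ)/def2-SVP//B3LYP-D3(BJ)/def2-SVP in the gas phase, in electronic energy, between the separate, relaxed molecules of the two sides, and then a -35.6 kcal/mol reaction energy at PBE0-D3(BJ)/def2-TZVP//B3LYP-D3(BJ)/def2-SVP in the gas phase, in electronic energy, between the separate, relaxed molecules of the two sides. The series goes on to a -35.1 kcal/mol reaction energy at M06-2X/6-311+G(d,p)//B3LYP-D3(BJ)/def2-SVP in the gas phase, in electronic energy, between the separate, relaxed molecules of the two sides. It closes on a -33.4 kcal/mol reaction energy at ωB97M-V/def2-TZVP//B3LYP-D3(BJ)/def2-SVP in the gas phase, in electronic energy, between the separate, relaxed molecules of the two sides.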